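Start with the groups around the reacting atoms, which you can read straight off this reaction: `CO[B:7](OC)[CH2:5]/[CH:9]=[CH:6]/c1cc(F)cc(F)c1>>CO[B:7](OC)[C@@H:6](c1cc(F)cc(F)c1)[CH:9]=[CH2:5]`. As drawn, from left to right, this step is a 1,3-borotropic shift of an allylboron compound.

What does the reactant hold? One boron, B7, with three groups on it: two methoxy groups and the methylene carbon C5. Count them and you have a neutral, three-coordinate boron with no further ligand drawn on it. From C5 the chain runs to C9, and C9 carries a double bond to C6. C9 and C6 each bear one hydrogen, and the double bond is drawn trans. What sits on C6? A phenyl ring, joined through one ring carbon, with two fluorines on it, each meta to that carbon. You have one molecule here, with no partner, no charge and no catalyst drawn, and the product is an isomer of it.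

Which bonds change? Four of them. B7-C5 breaks and B7-C6 forms, which gives boron a new carbon partner at the other end of the three-carbon chain. C9-C6 drops to a single bond and C5-C9 rises to a double bond. What about the rest? The two methoxy groups stay on B7, the phenyl ring stays on C6 with its two fluorines in place, and no bond of that ring changes.

And what is new in the product? C5 is now a terminal methylene end of a double bond, and C6 bears four different groups: boron, the phenyl ring, hydrogen and C9. The drawing gives C6 as a stereocentre of defined configuration.

Barriers from the reactant at its lowest located minimum, in electronic energy, in the gas phase, on geometries optimised at B3LYP-D3(BJ)/def2-SVP. This step's barrier is 43.0 kcal/mol at B3LYP-D3(BJ)/def2-SVP and 42.3 kcal/mol at ωB97M-V/def2-TZVP: it moves by -0.7 kcal/mol. That move has a median of -1.5 kcal/mol in its class (47 steps computed alike) and runs from -2.9 kcal/mol to -0.9 kcal/mol in eight of ten: this step lies over the upper end of that span. Add the class's median to a barrier at B3LYP-D3(BJ)/def2-SVP: in eight of ten or more of these steps the sum lay within 1.4 kcal/mol of the barrier at ωB97M-V/def2-TZVP; on a next step of the class allow for as much. On this step itself 43.0 kcal/mol with the median added gives 41.5 kcal/mol, 0.8 kcal/mol from the 42.3 kcal/mol at ωB97M-V/def2-TZVP: within that allowance.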